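Bonds to make and break here, read off `CCOC(=O)C1(C)CC[C:9](=[O+:2][O-:5])CC1>>CCOC(=O)C1(C)CC[C:9]2(CC1)[O:2][O:5]2`: C9-O5 forms, C9-O2 drops to a single bond, and the drawing breaks no bond outright. As drawn, from left to right, this step is a closure of a carbonyl oxide to a dioxirane. Now the reactant, for my own reference. It is built on a six-membered carbon ring, and C9 is one of the ring atoms, flanked by two ring methylene groups and doubly bonded to O2. O2 carries the formal positive charge and is singly bonded to O5, the terminal oxygen, which carries the formal negative charge. C9 bears no hydrogen. Across the ring from C9 stands a quaternary carbon with a methyl group and an ethyl ester group on it, with two methylene groups between it and C9 on each side. What is new in the product is a three-membered ring of C9, O2 and O5, spiro-joined to the carbon ring at C9. C9 now bears two oxygens and its two ring methylene groups, all through single bonds, and O2 and O5 are both formally neutral. On geometries from B3LYP-D3(BJ)/def2-SVP throughout: electronic energies in the gas phase, with barriers from the reactant at its lowest located minimum. This step's barrier reads 25.4 kcal/mol at M06-2X/def2-TZVP and 23.0 kcal/mol at ωB97M-V/def2-TZVP, a move by -2.4 kcal/mol. The median move among 32 steps of its class computed alike is -2.5 kcal/mol; eight of ten moves range from -2.8 kcal/mol to -2.3 kcal/mol: this step lies inside that span. What to allow for on a next step of this class computed alike: 0.3 kcal/mol around the barrier at M06-2X/def2-TZVP with the class's median added, as in eight of ten or more of these steps. Taken as it is, this step's barrier at M06-2X/def2-TZVP misses the one at ωB97M-V/def2-TZVP by 2.4 kcal/mol; counting the median in, the sum is 22.9 kcal/mol, the distance 0.1 kcal/mol: within the allowance. This step is itself among the 32 steps counted.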